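`CC(C)(C)[C@:8]1(C)[CH:7]=[CH:3][O:1]1>>CC(C)(C)/[C:8](C)=[CH:7]/[CH:3]=[O:1]`

`COc1ccc([C@:8]2(C)[CH:7]=[CH:3][O:1]2)cc1>>COc1ccc(/[C:8](C)=[CH:7]/[CH:3]=[O:1])cc1`

One class holds both reactions shown: taken from left to right as drawn, either one is a four-electron ring opening of a 2H-oxete.

Both reactions rework the same four atoms, O1, C3, C7 and C8, in the same way, whether in the tert-butyl member or the 4-methoxyphenyl member. The left-hand side of each is a four-membered ring of one oxygen and three carbons, with a carbon-carbon double bond in the ring. The right-hand side of each is an open chain with an aldehyde at one end and a carbon-carbon double bond next to it. Held side by side, the drawings show the O1-C8 bond gone, so the ring is open. C3-C7, the double bond of the ring, drops to a single bond. O1-C3 rises to a double bond, and this is the aldehyde carbonyl. C7-C8 rises to a double bond. The one group that changes stands on C8: tert-butyl in the tert-butyl member, 4-methoxyphenyl in the 4-methoxyphenyl member. On the left-hand side it sits on the ring atom C8, and on the right-hand side on C8 as an end of the C7-C8 double bond, so on both sides it stands on an atom whose bonds change. In the 4-methoxyphenyl member, the methoxy group sits further off, para to the benzene ring position joined to C8.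

The structures of reactants and products were optimised once, at B3LYP-D3(BJ)/def2-SVP, and their harmonic frequencies come from that level too; which member has the lower, that is the more negative, reaction energy is said only for differences above 1.0 kcal/mol; either member's reaction energy is a difference between the reactant and the product, each at its lowest located minimum: right-hand side less left-hand side; the four reaction energies are computed at B3LYP-D3(BJ)/def2-SVP for the gas phase; the zero-point-corrected energy of a molecule is its electronic energy together with what its harmonic vibrations hold at absolute zero.

Taken in electronic energy, the reaction energy is -25.8 kcal/mol in the tert-butyl member's case and -30.7 kcal/mol in the 4-methoxyphenyl member's: a difference of 4.9 kcal/mol, and the 4-methoxyphenyl member lies lower.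

In the zero-point-corrected energy, -26.2 kcal/mol is computed as the reaction energy of the tert-butyl member, -30.7 kcal/mol as that of the 4-methoxyphenyl member; the two differ by 4.5 kcal/mol, with the 4-methoxyphenyl member the lower.

The difference, the 4-methoxyphenyl member's reaction energy less the tert-butyl member's, is itself a reaction energy: that of a formal exchange, the 4-methoxyphenyl member's reaction run forwards and the tert-butyl member's run backwards.

The shifts from electronic energy to the zero-point-corrected energy are -0.4 kcal/mol (the tert-butyl member) and 0.0 kcal/mol (the 4-methoxyphenyl member); the difference was -4.9 kcal/mol and becomes -4.5 kcal/mol: a change of 0.4 kcal/mol.

For this class the count runs over 368 pairs, which draw on 264 reactions: a pair's difference changes by a median of 0.1 kcal/mol, against 0.5 kcal/mol for a reaction energy alone, both as sizes; in eight pairs out of ten the change is 0.3 kcal/mol or less; for the 303 pairs that can be ranked in electronic energy, the ranking in the zero-point-corrected energy is the same in 298, reversed in none and too close to call in 5; that count includes this pair.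

Given a further pair from this class, take the difference in the zero-point-corrected energy to be its value in electronic energy: within 0.3 kcal/mol of that value eight times out of ten; of the 303 ranked pairs the ranking survives in 298; single reaction energies are shifted at least twice as much, 0.5 kcal/mol against 0.1 kcal/mol in the median; the counts compare one setting with the other and give no verdict on the harmonic treatment.

Held against that rule, this pair's difference changes by 0.4 kcal/mol, outside the rule's 0.3 kcal/mol; and the 4-methoxyphenyl member keeps the lower reaction energy from electronic energy to the zero-point-corrected energy.

How often such an estimate holds was counted on some computed cases of the class; for further cases it may hold less often.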